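Look at the groups in `F[C:3]F.C[C:9](C)=[CH:7]C1OCCO1>>C[C:9]1(C)[C:3](F)(F)[C@@H:7]1C1OCCO1`: C9 carries two methyl groups, C7 carries one hydrogen and a ring, and C3 carries two fluorine atoms and no other substituent. That ring has five members, two of them oxygen atoms. The two ends of the double bond C9-C7 thus carry different groups.

The step drawn here, read from left to right, is an addition of a singlet carbene to an alkene (cyclopropanation).

Partner A is `F[C:3]F`, which bears C3, and partner B is `C[C:9](C)=[CH:7]C1OCCO1`, which bears C7 and C9.

Two bonds form, C3-C9 and C3-C7, and C9-C7 drops to a single bond. No bond is drawn as breaking. The drawing leaves several questions open. Do the two forming bonds look alike at the saddle point? Which partner gives electrons? How high is the climb, and where does the step end?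

Take the geometry to begin with. The optimised saddle point has a single imaginary frequency of 327i cm-1, and its structure shows C3-C9 at 2.57 Å and C3-C7 at 2.00 Å at the transition state. The product has C3-C9 at 1.49 Å at the product end of the path and C3-C7 at 1.49 Å.

How far has each bond changed by then? The charges are IAO charges and the bond orders are of Wiberg's kind, in the IAO basis, at B3LYP-D3(BJ)/def2-SVP. The saddle point has a C3-C9 bond order of 0.30 at the transition state and a C3-C7 bond order of 0.43, and the old double bond stands at a C9-C7 bond order of 1.46. C3-C9 has made 29% of its change in bond order, and C3-C7 has made 42% of its change in bond order. For the pair of forming bonds, the calculation finds a synchronicity of 0.81 at the transition state.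

How does the motion across the saddle divide between these two bonds? C3-C9 makes up 21% of the stretching of the two forming bonds in the imaginary mode, and C3-C7 makes up 79% of the stretching of the two forming bonds in the imaginary mode.

Where between reactant and product does this point lie? The path has a single stage, and the transition state is early.

Now the direction of electron flow. Among the frontier orbitals of the separate partners, the gap from the HOMO of partner B to the LUMO of partner A at B3LYP-D3(BJ)/def2-SVP, 4.4 eV, is smaller than the gap from the HOMO of partner A to the LUMO of partner B at B3LYP-D3(BJ)/def2-SVP, 8.5 eV. Partner B has given up 0.19 e of charge at the transition state, and partner A has taken up 0.19 e of charge at the transition state.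

What happens at the carbene carbon itself? C3 starts with 0.33 e on C3 at the reactant end of the path and has 0.28 e on C3 at the transition state.

The next question is the height of the climb. The setting, unless another is named: enthalpy, M06-2X/def2-TZVP//B3LYP-D3(BJ)/def2-SVP, the gas phase; a barrier is measured from the separated molecules. For this step the calculation gives a barrier of 2.8 kcal/mol at M06-2X/def2-TZVP//B3LYP-D3(BJ)/def2-SVP in the gas phase, in enthalpy, above the separated molecules.

Does a surrounding continuum move that barrier? The barrier, counted from the separated molecules, falls by 1.9 kcal/mol on the way from the gas phase into the SMD (solvation model based on density) continuum model of acetonitrile, at B3LYP-D3(BJ)/def2-SVP, in electronic energy.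

Where does the step end, once the ring has closed? It ends with a -51.2 kcal/mol reaction energy at M06-2X/def2-TZVP//B3LYP-D3(BJ)/def2-SVP in the gas phase, in enthalpy, between the separate, relaxed molecules of the two sides.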